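`c1cc([CH:8]=[CH2:9])cs1.C[C:7](=[O:5])[O:1][OH:10]`

Start with the bookkeeping. Two bonds to one oxygen are new, C9-O10 forms and C8-O10 forms, and a third bond, H10-O5, forms on the other molecule. Against that, O10-H10 breaks and O10-O1 breaks. The vinyl group of `[CH2:9]=[CH:8]c1ccsc1` carries C8 next to the thiophene ring and C9 at the open end, and C9-C8 drops to a single bond. The peracid `C[C:7](=[O:5])[O:1][OH:10]` holds O10 at its outer end, with H10 on it and O1 linking it to the carbonyl carbon C7. As drawn, C7-O5 drops to a single bond and O1-C7 rises to a double bond. The whole change reads `c1cc([CH:8]=[CH2:9])cs1.C[C:7](=[O:5])[O:1][OH:10]>>c1cc([C@@H:8]2[CH2:9][O:10]2)cs1.C[C:7]([OH:5])=[O:1]`. What leaves the scene is the epoxide `c1cc([C@@H]2CO2)cs1`, with a ring of three atoms, and the acid `CC(=O)O`.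

For somebody who wants to use a number from such a study, the open points are practical ones. How high is the barrier for handing over O10? And what does the same saddle point give when other levels are applied to it? The saddle point and the minima on both sides were optimised at B3LYP-D3(BJ)/def2-SVP, and every other level was applied as a single point to those structures.

A word on conventions comes next: unless something else is named, an energy here is an electronic energy at B3LYP-D3(BJ)/def2-SVP in the gas phase, and a barrier is counted from the separated molecules. The geometry's own level yields a barrier in electronic energy above the separated molecules at B3LYP-D3(BJ)/def2-SVP in the gas phase that comes to 11.8 kcal/mol. With the same basis set the plain variant has a barrier in electronic energy above the separated molecules at B3LYP/def2-SVP//B3LYP-D3(BJ)/def2-SVP in the gas phase that comes to 15.9 kcal/mol. Another basis set under that plain variant brings a barrier in electronic energy above the separated molecules at B3LYP/6-31G(d)//B3LYP-D3(BJ)/def2-SVP in the gas phase that comes to 13.9 kcal/mol. Next stands a barrier in electronic energy above the separated molecules at B3LYP-D3(BJ)/def2-TZVP//B3LYP-D3(BJ)/def2-SVP in the gas phase that comes to 12.6 kcal/mol. The remaining level shows a barrier in electronic energy above the separated molecules at M06-2X/def2-TZVP//B3LYP-D3(BJ)/def2-SVP in the gas phase that comes to 27.5 kcal/mol.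

What about the energy of the overall change? The starting level finds a reaction energy of -44.8 kcal/mol in electronic energy between the separate, relaxed molecules of the two sides at B3LYP-D3(BJ)/def2-SVP in the gas phase. Then comes a reaction energy of -45.0 kcal/mol in electronic energy between the separate, relaxed molecules of the two sides at B3LYP/def2-SVP//B3LYP-D3(BJ)/def2-SVP in the gas phase. After it stands a reaction energy of -43.6 kcal/mol in electronic energy between the separate, relaxed molecules of the two sides at B3LYP/6-31G(d)//B3LYP-D3(BJ)/def2-SVP in the gas phase. The fourth entry is a reaction energy of -42.4 kcal/mol in electronic energy between the separate, relaxed molecules of the two sides at B3LYP-D3(BJ)/def2-TZVP//B3LYP-D3(BJ)/def2-SVP in the gas phase. The series closes with a reaction energy of -50.8 kcal/mol in electronic energy between the separate, relaxed molecules of the two sides at M06-2X/def2-TZVP//B3LYP-D3(BJ)/def2-SVP in the gas phase.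

Now the differences in the barrier, in the same order of levels. Set against B3LYP-D3(BJ)/def2-SVP, B3LYP/def2-SVP//B3LYP-D3(BJ)/def2-SVP raises the barrier, counted from the separated molecules, by 4.1 kcal/mol, both in electronic energy in the gas phase. Set against B3LYP-D3(BJ)/def2-SVP, B3LYP/6-31G(d)//B3LYP-D3(BJ)/def2-SVP raises the barrier, counted from the separated molecules, by 2.1 kcal/mol, both in electronic energy in the gas phase. Set against B3LYP-D3(BJ)/def2-SVP, B3LYP-D3(BJ)/def2-TZVP//B3LYP-D3(BJ)/def2-SVP moves the barrier, counted from the separated molecules, by 0.8 kcal/mol, which counts as about the same, both in electronic energy in the gas phase. Set against B3LYP-D3(BJ)/def2-SVP, M06-2X/def2-TZVP//B3LYP-D3(BJ)/def2-SVP raises the barrier, counted from the separated molecules, by 15.7 kcal/mol, both in electronic energy in the gas phase. Outside that comparison, ωB97M-V/def2-TZVP, which benchmarks usually find more accurate, gives this step a barrier of 24.4 kcal/mol on the same geometries. ωB97M-V/def2-TZVP also gives this step a reaction energy of -47.6 kcal/mol, though there it is not clearly the better level.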